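Question: how high is the barrier of the step below at each level of theory, when every level works on structures optimised at a single level?

At the saddle point of `C[C:1]([CH:2]=[CH2:5])=[CH2:9].c1ccc([CH:6]=[S:3])cc1>>C[C:1]1=[CH:2][CH2:5][C@H:6](c2ccccc2)[S:3][CH2:9]1`, the reacting atoms C5, C6, S3, C9, C1 and C2 form a ring of six atoms, and this ring is where the bonds change. The diene `[CH2:5]=[CH:2][C:1](=[CH2:9])C` carries a methyl group on C1, and its two ends are C5 and C9. The thiocarbonyl compound `[S:3]=[CH:6]c1ccccc1` carries a phenyl group on C6, which is double-bonded to S3. Two bonds form: C5-C6 and C9-S3. C5-C2, C1-C9 and C6-S3 each drop to a single bond, and C2-C1 rises to a double bond, which gives the product `CC1=CC[C@H](c2ccccc2)SC1`. The step drawn here, read from left to right, is a hetero-Diels-Alder reaction of a diene with a thiocarbonyl compound.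

The saddle point, which is endo with the phenyl group as reference, and the minima on both sides were optimised at B3LYP-D3(BJ)/def2-SVP. Every other level here is a single point on those structures. How high is the barrier at the level of the structures? What do the other levels give for this same saddle point? And what part does the dispersion term play in the number?

Energies are given in electronic energy at B3LYP-D3(BJ)/def2-SVP in the gas phase and a barrier is counted from the separated molecules, unless something else is named. The step has a barrier of 4.6 kcal/mol at B3LYP-D3(BJ)/def2-SVP in the gas phase, in electronic energy, above the separated molecules. The names of the other levels give an order: the same name with its dispersion term taken off, then another basis set, then two other names. The first of these gives the step a barrier of 15.8 kcal/mol at B3LYP/def2-SVP//B3LYP-D3(BJ)/def2-SVP in the gas phase, in electronic energy, above the separated molecules. Next in line stands a barrier of 7.3 kcal/mol at B3LYP-D3(BJ)/def2-TZVP//B3LYP-D3(BJ)/def2-SVP in the gas phase, in electronic energy, above the separated molecules. Then comes a barrier of 2.6 kcal/mol at PBE0-D3(BJ)/def2-SVP//B3LYP-D3(BJ)/def2-SVP in the gas phase, in electronic energy, above the separated molecules. The last single point brings a barrier of 11.6 kcal/mol at ωB97X-D/def2-TZVP//B3LYP-D3(BJ)/def2-SVP in the gas phase, in electronic energy, above the separated molecules.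

What lies between the two sides of the drawing? The step has a reaction energy of -35.9 kcal/mol at B3LYP-D3(BJ)/def2-SVP in the gas phase, in electronic energy, between the separate, relaxed molecules of the two sides. Beside that stands a reaction energy of -27.8 kcal/mol at B3LYP/def2-SVP//B3LYP-D3(BJ)/def2-SVP in the gas phase, in electronic energy, between the separate, relaxed molecules of the two sides. Next in line comes a reaction energy of -31.4 kcal/mol at B3LYP-D3(BJ)/def2-TZVP//B3LYP-D3(BJ)/def2-SVP in the gas phase, in electronic energy, between the separate, relaxed molecules of the two sides. The last two single points bring a reaction energy of -45.8 kcal/mol at PBE0-D3(BJ)/def2-SVP//B3LYP-D3(BJ)/def2-SVP in the gas phase, in electronic energy, between the separate, relaxed molecules of the two sides and a reaction energy of -38.5 kcal/mol at ωB97X-D/def2-TZVP//B3LYP-D3(BJ)/def2-SVP in the gas phase, in electronic energy, between the separate, relaxed molecules of the two sides.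

Now each single point is set beside the level of the structures, in the same order, for the barrier. The dispersion term comes first: at B3LYP-D3(BJ)/def2-SVP, in electronic energy, the D3(BJ) dispersion term lowers the barrier, counted from the separated molecules, by 11.2 kcal/mol. For the basis set, going from B3LYP-D3(BJ)/def2-SVP to B3LYP-D3(BJ)/def2-TZVP//B3LYP-D3(BJ)/def2-SVP, in electronic energy in the gas phase, raises the barrier, counted from the separated molecules, by 2.7 kcal/mol. Of the last two names, going from B3LYP-D3(BJ)/def2-SVP to PBE0-D3(BJ)/def2-SVP//B3LYP-D3(BJ)/def2-SVP, in electronic energy in the gas phase, lowers the barrier, counted from the separated molecules, by 2.0 kcal/mol. Finally, going from B3LYP-D3(BJ)/def2-SVP to ωB97X-D/def2-TZVP//B3LYP-D3(BJ)/def2-SVP, in electronic energy in the gas phase, raises the barrier, counted from the separated molecules, by 7.0 kcal/mol.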